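`C[S:1]C.C[CH2:3][N+:2](C)(C)C`

The sulfur atom S1 carries two methyl groups and no formal charge. The nitrogen atom N2 carries a formal positive charge and four carbon groups: three methyl groups and one ethyl group. The methylene carbon of that ethyl group is C3, which is bonded to N2 and bears two hydrogens and a methyl group. The two species on the left are `C[S:1]C` and `C[CH2:3][N+:2](C)(C)C`, and the step as drawn is `C[S:1]C.C[CH2:3][N+:2](C)(C)C>>C[S+:1](C)[CH2:3]C.C[N:2](C)C`. As drawn, from left to right, this step is a bimolecular transfer of an alkyl group from an onium salt to a sulfide.

Reading across the arrow, C3 exchanges N2 for S1. The S1-C3 bond forms and the C3-N2 bond breaks, and these two bonds are the only ones that change. The two methyl groups stay on S1, the three methyl groups stay on N2, and the methyl group of the ethyl unit stays on C3. The formal positive charge stands on N2 on the left of the arrow and on S1 on the right, so the right side holds a sulfur atom with three carbon groups and a neutral nitrogen atom with three methyl groups. The pair carries the same overall charge on each side.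

What follows is electronic energy at B3LYP-D3(BJ)/ma-def2-SVP (with p functions on hydrogen) in a conductor-like polarizable continuum model of acetonitrile wherever nothing else is named, with each barrier counted from the complex of the two partners; the geometries were optimised in that medium too. Bond orders are Wiberg bond orders in the IAO basis and charges are IAO charges. The path runs in one stage. The atoms to look at are S1, C3 and N2, joined by the two bonds of the step. Along the path, at 25% of the stretch of the path in which the bonds change the electronic energy at B3LYP-D3(BJ)/ma-def2-SVP (with p functions on hydrogen) in a conductor-like polarizable continuum model of acetonitrile is 25.6 kcal/mol above the complex of the two partners, with S1-C3 at 2.65 Å (bond order 0.14), C3-N2 at 1.90 Å (0.66).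

Where does the transition state lie? The transition state lies at 57% of the stretch of the path in which the bonds change. How far have the bond changes come there? Judged by how far the bond changes have come at the transition state, 58% on average (under 40% early, over 60% late), the transition state is central; the per cent of the stretch says where it lies on the way, which is another measure. How high does the transition state stand? The calculation gives a 34.7 kcal/mol barrier in electronic energy above the complex of the two partners at B3LYP-D3(BJ)/ma-def2-SVP (with p functions on hydrogen) in a conductor-like polarizable continuum model of acetonitrile. Beside it stands a 39.0 kcal/mol barrier in electronic energy above the complex of the two partners at ωB97M-V/def2-TZVP//B3LYP-D3(BJ)/ma-def2-SVP (with p functions on hydrogen) in a conductor-like polarizable continuum model of acetonitrile.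

How do S1-C3 and C3-N2 stand beyond the transition state? At 95% of the stretch of the path in which the bonds change the electronic energy at B3LYP-D3(BJ)/ma-def2-SVP (with p functions on hydrogen) in a conductor-like polarizable continuum model of acetonitrile is 25.7 kcal/mol above the complex of the two partners, with S1-C3 at 1.97 Å (bond order 0.86), C3-N2 at 2.60 Å (0.05). At 95% of that stretch the path is not yet at its end: the energy there lies 5.6 kcal/mol above the minimum at the product end of the path. The step has a reaction energy in electronic energy between the minima at the two ends of the path at B3LYP-D3(BJ)/ma-def2-SVP (with p functions on hydrogen) in a conductor-like polarizable continuum model of acetonitrile that comes to 20.1 kcal/mol.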